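Methyl groups sit on all three carbons that react, and two hydroxyl groups share one of them, as the drawing shows: `C[CH:8]=[O:1].C=[C:2](C)[C:7](C)(O)[OH:6]>>C[C:7](O)=[O:6].C=[C:2](C)[CH:8](C)[OH:1]`. Sorted by what happens to the bonds, this step stands with steps that start from two molecules, from a public data set, recomputed alike, in which likewise a carbon-carbon bond forms, a hydrogen-oxygen bond forms, a carbon-carbon bond breaks, a hydrogen-oxygen bond breaks, a carbon-oxygen single bond becomes a double bond and a carbon-oxygen double bond becomes a single bond. Of a structure only the changing bonds, and which of them have an atom in common, decide on membership; 10 non-hydrogen atoms is the largest member's size.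

One partner is acetaldehyde: C8 carries a methyl group and one hydrogen, and a double bond joins it to O1. The other partner is a geminal diol. Its C7 holds a methyl group, the hydroxyl group of O6 and H6, a further hydroxyl group that bears no label, and a bond to C2. C2 is an alkene carbon: it holds a methyl group, a double bond to a methylene end, and C7. Of the two oxygens on C7, O6 alone takes part in the change, and H6 is the one hydrogen that moves. C7-C2 breaks and C2-C8 forms, which hands C2 from one carbon to the other. O6-H6 breaks and H6-O1 forms, which hands H6 from one oxygen to the other. C7-O6 rises to a double bond, and C8-O1 drops to a single bond. At the saddle point the reacting atoms form a ring of six atoms: C2, C8, O1, H6, O6 and C7. The products are acetic acid, in which C7 now bears O6 as its carbonyl oxygen, and an allylic alcohol, in which C8 now bears C2 and a hydroxyl group made of O1 and the former H6.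

Gas phase, electronic energies, barriers from the separated molecules; the geometries come from B3LYP-D3(BJ)/def2-SVP. 42.6 kcal/mol at B3LYP/def2-SVP, 35.3 kcal/mol at B3LYP-D3(BJ)/def2-SVP: this step's barrier moves by -7.3 kcal/mol between the two. Of its class 119 steps are computed alike: for them that move has a median of -6.4 kcal/mol, and eight of ten lie between -8.1 kcal/mol and -5.0 kcal/mol: this step lies inside that span. The rule to carry over to a next step of this class computed alike: barrier at B3LYP/def2-SVP plus the class's median gives the barrier at B3LYP-D3(BJ)/def2-SVP, within 1.7 kcal/mol for eight of ten or more of the steps counted. With nothing added this step's barrier at B3LYP/def2-SVP lies 7.3 kcal/mol from the one at B3LYP-D3(BJ)/def2-SVP; the class's median brings it to 36.2 kcal/mol, which is 0.9 kcal/mol off: within the allowance. This step belongs to the 119 steps counted.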